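How far along its path does the saddle point of this step lie, and does it stand where the others of its kind stand?

Let us begin with the drawing and with the groups at the atoms that react: `COC[C@@H:5]1[CH2:3][C:1](c2ccccc2)=[N:9]1>>COC/[CH:5]=[N:9]/[C:1](c1ccccc1)=[CH2:3]`. C5 carries a methoxymethyl group and one hydrogen, and it is the one stereocentre of the reactant. The oxygen of that group is not bonded to C5: a methylene stands between them. C1 carries a phenyl group and no hydrogen. C3, which is bonded to both C1 and C5, carries two hydrogens and nothing else. N9 carries no group at all: its two neighbours are C1 and C5.

Now look at the two molecules as wholes. The reactant `COC[C@@H]1CC(c2ccccc2)=N1` holds a ring of four atoms with one double bond in it, and that double bond joins a carbon to a nitrogen. The product `C=C(/N=C/COC)c1ccccc1` is an open chain carrying the same two groups.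

The step drawn here, read from left to right, is a four-electron ring opening of a 1-azetine.

Which bonds change? Read the labels on both sides of the arrow and go round the ring one bond at a time. C3-C5 breaks, and this is the bond that opens the ring. C1-N9 drops to a single bond. C3-C1 rises to a double bond. N9-C5 rises to a double bond as well. Every one of the four ring bonds has changed, and no bond appears between atoms that were apart in the reactant.

Now see where this leaves each atom. C3 becomes a methylene end, still with its two hydrogens. C1 keeps its phenyl group and stands between C3 and N9. N9 stays bonded to both C1 and C5, and it now stands inside the chain. C5 keeps its methoxymethyl group and its hydrogen, and with three neighbours it has stopped being a stereocentre. Neither group moves from its atom in this step.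

The chain thus reads, from the methylene end: a double bond, a single bond, a double bond. The bond to watch along the path is C3-C5, the one that breaks.

How far a bond has come means the share that it has made of its change in Wiberg bond order between the path's two ends; energies are electronic, at B3LYP-D3(BJ)/def2-SVP, in the gas phase, counted from the minimum at the reactant end of the path. The step has a barrier of 33.6 kcal/mol and a reaction energy of -2.4 kcal/mol. The saddle point has C3-C5 at 2.10 Å (bond order 0.58). There the breaking bond has come 43% of its way; in its class, 284 steps computed alike, the median is 46% and eight of ten lie between 44% and 50%: this step lies at the lower edge of that span, within a point of its end. Cut in two at their median reaction energy, -6.2 kcal/mol, these steps part so: the more downhill half has its saddle points at a median of 45%, the other half at 47%: in this class the bonds have come less far at the saddle points of the more downhill steps; this step is of the less downhill half. Three classes computed alike, in the order of their median reaction energies, each with that median and with the median of how far the bonds have come at its saddle points: 123 steps of the kind a 1,3-dipolar cycloaddition of an azomethine ylide to an alkyne: -67.2 kcal/mol, 21%; 162 steps of the kind a [3,3]-sigmatropic rearrangement of an allylic cyanate or thiocyanate to an isocyanate or isothiocyanate: -29.8 kcal/mol, 38%; this step's own class, 284 steps: -6.2 kcal/mol, 46%. Eight of ten or more of the steps of this step's class keep within 4 points of its median; allow for as much on a next step of the class; less far the more downhill that next step is.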